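In `C/[C:4](=[N:8]\c1ccoc1)[O:1][c:6]1ccccc1>>C[C:4]([N:8](c1ccoc1)[c:6]1ccccc1)=[O:1]`, C6-N8 forms. C6-O1 breaks in the same step. The step drawn here, read from left to right, is a Chapman rearrangement. The reactant `C/[C:4](=[N:8]\c1ccoc1)[O:1][c:6]1ccccc1` is a phenyl imidate: C4, the carbon between O1 and N8, carries a methyl group, a double bond to N8 and a single bond to O1. O1 links C4 to C6, a carbon of a six-membered benzene ring. The two ring neighbours of C6 each carry a hydrogen, and no other substituent stands on that ring. N8 carries a five-membered furan ring, attached through a ring carbon that is separated from the ring oxygen by one further carbon. The four reacting atoms are bonded in the sequence C6, O1, C4, N8, with C6 and N8 at the two ends of this chain. The product `C[C:4](=[O:1])[N:8]([c:6]1ccccc1)c1ccoc1` is an amide and an isomer of the reactant. In it, O1 is bound to C4 alone, and C4 carries the methyl group, O1 and N8. N8 is now bonded to three carbons: C4, C6 and the furan ring carbon, and it has no hydrogen on either side. C6 remains a carbon of the benzene ring, with N8 as its partner outside the ring. Between the other two reacting atoms, O1-C4 rises to a double bond, and C4-N8 drops to a single bond in the same step. Reaction energies are differences between the reactant and the product, each at its lowest located minimum; the energies are electronic, in the gas phase; the geometries come from B3LYP-D3(BJ)/def2-SVP and stay the same at both levels. From M06-2X/def2-TZVP to ωB97M-V/def2-TZVP this step's reaction energy goes from -17.2 kcal/mol to -18.4 kcal/mol: a shift of -1.2 kcal/mol. In this class, with 151 steps counted, the shift has a median of -1.2 kcal/mol, eight of ten from -1.7 kcal/mol to -0.7 kcal/mol; this step, one of those counted, lies inside that span. As to a further step of the class, its reaction energy at M06-2X/def2-TZVP less 1.2 kcal/mol stands for the one at ωB97M-V/def2-TZVP, usually to within 0.5 kcal/mol, as far as that span reaches from the median; such a margin covers the move from one level to the other and says nothing of the error left at the second. Worked on this step, -17.2 kcal/mol less 1.2 kcal/mol makes -18.4 kcal/mol: the value at ωB97M-V/def2-TZVP, to the tenth.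

How often such an estimate holds was counted on some computed cases of the class; for further cases it may hold less often.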